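`C[CH:5]=[C:9]=O.C[CH:3]=[C:6]=O`

Every member starts from the same ketene, `C[CH:5]=[C:9]=O`. Its methyl group sits on C5, which also carries a hydrogen and is doubly bonded to C9, the carbon that holds the oxygen. The second molecule has the same skeleton under other labels: C3 carries one hydrogen and the group that varies, and it is doubly bonded to C6, the carbon that holds the other oxygen.

Which group stands on C3? In the order methyl, trifluoromethyl, bromo, tert-butyl, chloro, fluoro, the second molecule is `CC=C=O`, `O=[C:6]=[CH:3]C(F)(F)F`, `O=[C:6]=[CH:3]Br`, `CC(C)(C)[CH:3]=[C:6]=O`, `O=[C:6]=[CH:3]Cl` and `O=[C:6]=[CH:3]F`. Three members join C3 to a carbon: the methyl, tert-butyl and trifluoromethyl groups, whose carbon holds three hydrogens, three methyl groups or three fluorines. The other three join C3 directly to a halogen atom. In the methyl member the two molecules are drawn alike and differ only by their labels.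

What must happen to these atoms? The methyl member makes the change plain: `C[CH:5]=[C:9]=O.C[CH:3]=[C:6]=O>>C[C@H:5]1[C:9](=O)[C@H:3](C)[C:6]1=O`. Two bonds form, C5-C6 and C9-C3. C5-C9 drops to a single bond, and C3-C6 drops to a single bond. Each product, like `C[C@H]1C(=O)[C@H](C)C1=O`, is a four-membered ring with two ketone groups. In that ring the two carbons with oxygen stand opposite each other, and so do the two carbons that bear a hydrogen and a group.

What would one expect from these structures alone? The forecaster reasoned that the varied molecule would act above all as the electrophile at C6. It reasoned that the attack of C5 on C6 would be the more advanced of the two bond formations. A group on C3 that left C6 poorer in electrons should lower the barrier, and a group that pushed electrons toward C6 should raise it. A group that got in the way of the approach should raise it as well. The forecaster expected the trifluoromethyl member to have the lowest barrier. It mistook this group for the strongest inductive acceptor in the set, though a directly attached fluorine is inductively stronger, and reasoned that the trifluoromethyl group would have no lone pairs to push back into the ketene. The halogens were expected to come next. The forecaster reasoned that their lone pairs would give back part of their inductive pull. It expected the chloro member below the bromo member because it thought that chlorine would withdraw strongly while donating weakly. It expected the fluoro member above both because it judged fluorine the best lone-pair donor of the three. The forecaster expected the methyl member above the halogens because it thought that a methyl group would push electrons toward C6. The forecaster expected the tert-butyl member at the top because it thought that this group would donate in a similar way and would also obstruct the approach around C3 and C6.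

How high are the barriers in the calculation? Barriers are counted from the separated molecules; unless something else is named they are given in electronic energy, in the gas phase, at ωB97M-V/def2-TZVP//B3LYP-D3(BJ)/def2-SVP. The blind forecast that the barriers would rise in the order the trifluoromethyl member, the chloro member, the bromo member, the fluoro member, the methyl member and the tert-butyl member does not hold: in rising order of the barrier in electronic energy above the separated molecules at ωB97M-V/def2-TZVP//B3LYP-D3(BJ)/def2-SVP in the gas phase: the fluoro member, 7.8 kcal/mol; the chloro member, 11.4 kcal/mol; the bromo member, 12.6 kcal/mol; the trifluoromethyl member, 15.8 kcal/mol; the methyl member, 18.2 kcal/mol, and the tert-butyl member, 18.5 kcal/mol, about the same. The six members cover a range of 10.7 kcal/mol between the lowest and the highest value of the barrier in electronic energy above the separated molecules at ωB97M-V/def2-TZVP//B3LYP-D3(BJ)/def2-SVP in the gas phase in the series. Next to that comes a range of 10.3 kcal/mol between the lowest and the highest value of the barrier in electronic energy above the separated molecules at B3LYP-D3(BJ)/def2-SVP in the gas phase in the series.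

Which quantity changes from member to member along with these barriers? The reaction energy is the plainest one to ask about. In rising order of the reaction energy in electronic energy between the separate, relaxed molecules of the two sides at ωB97M-V/def2-TZVP//B3LYP-D3(BJ)/def2-SVP in the gas phase: the fluoro member, -36.2 kcal/mol; the chloro member, -31.4 kcal/mol, and the bromo member, -31.0 kcal/mol, and the tert-butyl member, -30.5 kcal/mol, about the same; the methyl member, -29.2 kcal/mol; the trifluoromethyl member, -26.4 kcal/mol. Does the reaction energy go along with the barrier here? Among the six members, in nine of the eleven pairs that differ in both, the lower barrier in electronic energy above the separated molecules at ωB97M-V/def2-TZVP//B3LYP-D3(BJ)/def2-SVP in the gas phase goes with the lower reaction energy between the separate, relaxed molecules of the two sides, in the other two with the higher; in three further pairs the barrier differs though the reaction energy does not. The transition state comes next.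

What do the carbons carry there? The bond orders are of Wiberg's kind, in the IAO basis and the charges are IAO charges, at B3LYP-D3(BJ)/def2-SVP. C5 carries the methyl group in all six members. In rising order of the charge on C5 at the transition state: the fluoro member, -0.25 e; the bromo member, -0.22 e, and the chloro member, -0.22 e, and the methyl member, -0.22 e, and the tert-butyl member, -0.22 e, and the trifluoromethyl member, -0.21 e, about the same. C3 carries the group that varies. In rising order of the charge on C3 at the transition state: the bromo member, -0.42 e, and the trifluoromethyl member, -0.41 e, about the same; the chloro member, -0.36 e; the methyl member, -0.32 e, and the tert-butyl member, -0.32 e, about the same; the fluoro member, -0.06 e. Does the charge on C3 go along with the barrier? Among the six members, in seven of the thirteen pairs that differ in both, the lower barrier in electronic energy above the separated molecules at ωB97M-V/def2-TZVP//B3LYP-D3(BJ)/def2-SVP in the gas phase goes with the less negative charge on C3 at the transition state, in the other six with the more negative: the two do not go one way together; in one further pair the barrier differs though that charge does not. The bond lengths come next.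

How far have the two new bonds come at the transition state? In rising order of the length of C5-C6 at the transition state: the trifluoromethyl member, 1.66 Å; the bromo member, 1.71 Å, and the methyl member, 1.71 Å, and the tert-butyl member, 1.71 Å, and the chloro member, 1.72 Å, about the same; the fluoro member, 1.82 Å. The other bond that forms has its own values, taken here by the kind of atom on C3. Among the groups joined through carbon, the calculation has C9-C3 measuring 2.69 Å at the transition state of the methyl member, C9-C3 measuring 2.55 Å at the transition state of the trifluoromethyl member and C9-C3 measuring 2.69 Å at the transition state of the tert-butyl member. Among the halogens it has C9-C3 measuring 2.66 Å at the transition state of the bromo member, C9-C3 measuring 2.70 Å at the transition state of the chloro member and C9-C3 measuring 2.76 Å at the transition state of the fluoro member. Within one member the two bonds can be set side by side. At the transition state of the fluoro member, C9-C3 is less advanced than C5-C6, and the transition state of the fluoro member is early. At the transition state of the trifluoromethyl member, C5-C6 is further along than C9-C3, and the transition state of the trifluoromethyl member is central. Does the C9-C3 distance at the transition state go along with the barrier? Among the six members, in eight of the ten pairs that differ in both, the lower barrier in electronic energy above the separated molecules at ωB97M-V/def2-TZVP//B3LYP-D3(BJ)/def2-SVP in the gas phase goes with the longer C9-C3 distance at the transition state, in the other two with the shorter; in four further pairs the barrier differs though that distance does not.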